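Let us begin with the ring of five reacting atoms at the saddle point, and you can read those atoms off this reaction: `Clc1ccc([CH:7]=[N+:6]=[N-:9])cc1.CC[C:1]#[CH:8]>>CC[C:1]1=[CH:8][N:9]=[N:6][C@H:7]1c1ccc(Cl)cc1`. Which atoms are they? Walk round the ring: C7, N6 and N9 come from the molecule on the left, C8 and C1 from the alkyne. C7 carries the chlorophenyl ring and one hydrogen, C1 carries the ethyl group, and C8 carries a hydrogen.

The step drawn here, read from left to right, is a 1,3-dipolar cycloaddition of a diazo compound to an alkyne.

What must change in the drawing? C7-C1 forms and N9-C8 forms, so a new ring closes. C7-N6 drops to a single bond, and C1-C8 drops to a double bond.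

Where do the structures of the calculation come from? The saddle point and the minima on both sides were optimised at B3LYP-D3(BJ)/def2-SVP, and each other level you meet today is a single point on those geometries. How high is the barrier at each level? And how far from the geometry's own level does each of the others stand? Unless something else is named, an energy here is an electronic energy at B3LYP-D3(BJ)/def2-SVP in the gas phase and a barrier is counted from the separated molecules. The step has a barrier of 13.6 kcal/mol at B3LYP-D3(BJ)/def2-SVP in the gas phase, in electronic energy, above the separated molecules.

Now the single points, taken on those same structures. To start, the calculation gives a barrier of 19.5 kcal/mol at B3LYP/6-31G(d)//B3LYP-D3(BJ)/def2-SVP in the gas phase, in electronic energy, above the separated molecules. Write beside it a barrier of 21.3 kcal/mol at B3LYP/def2-SVP//B3LYP-D3(BJ)/def2-SVP in the gas phase, in electronic energy, above the separated molecules. Then note a barrier of 16.0 kcal/mol at B3LYP-D3(BJ)/def2-TZVP//B3LYP-D3(BJ)/def2-SVP in the gas phase, in electronic energy, above the separated molecules. The next single point brings a barrier of 15.8 kcal/mol at M06-2X/6-31G(d)//B3LYP-D3(BJ)/def2-SVP in the gas phase, in electronic energy, above the separated molecules. Close the series with a barrier of 19.2 kcal/mol at ωB97X-D/def2-TZVP//B3LYP-D3(BJ)/def2-SVP in the gas phase, in electronic energy, above the separated molecules.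

What about the two ends of the step, the product against the reactants? The geometry's own level gives a -49.3 kcal/mol reaction energy at B3LYP-D3(BJ)/def2-SVP in the gas phase, in electronic energy, between the separate, relaxed molecules of the two sides. Keep the same order for the others, and you start with a -46.1 kcal/mol reaction energy at B3LYP/6-31G(d)//B3LYP-D3(BJ)/def2-SVP in the gas phase, in electronic energy, between the separate, relaxed molecules of the two sides. Next you have a -41.7 kcal/mol reaction energy at B3LYP/def2-SVP//B3LYP-D3(BJ)/def2-SVP in the gas phase, in electronic energy, between the separate, relaxed molecules of the two sides. After that comes a -44.5 kcal/mol reaction energy at B3LYP-D3(BJ)/def2-TZVP//B3LYP-D3(BJ)/def2-SVP in the gas phase, in electronic energy, between the separate, relaxed molecules of the two sides. The next entry is a -55.1 kcal/mol reaction energy at M06-2X/6-31G(d)//B3LYP-D3(BJ)/def2-SVP in the gas phase, in electronic energy, between the separate, relaxed molecules of the two sides. The series ends with a -51.5 kcal/mol reaction energy at ωB97X-D/def2-TZVP//B3LYP-D3(BJ)/def2-SVP in the gas phase, in electronic energy, between the separate, relaxed molecules of the two sides.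

Now return to the barriers and set each single point against the geometry's own level, in the same order as before. Here is the opening case: with B3LYP-D3(BJ)/def2-SVP as the reference, B3LYP/6-31G(d)//B3LYP-D3(BJ)/def2-SVP gives a barrier, counted from the separated molecules, that is 5.9 kcal/mol higher, in electronic energy in the gas phase. For the second single point, with B3LYP-D3(BJ)/def2-SVP as the reference, B3LYP/def2-SVP//B3LYP-D3(BJ)/def2-SVP gives a barrier, counted from the separated molecules, that is 7.7 kcal/mol higher, in electronic energy in the gas phase. Turn to the third, and with B3LYP-D3(BJ)/def2-SVP as the reference, B3LYP-D3(BJ)/def2-TZVP//B3LYP-D3(BJ)/def2-SVP gives a barrier, counted from the separated molecules, that is 2.4 kcal/mol higher, in electronic energy in the gas phase. For the fourth, with B3LYP-D3(BJ)/def2-SVP as the reference, M06-2X/6-31G(d)//B3LYP-D3(BJ)/def2-SVP gives a barrier, counted from the separated molecules, that is 2.2 kcal/mol higher, in electronic energy in the gas phase. And for the fifth, with B3LYP-D3(BJ)/def2-SVP as the reference, ωB97X-D/def2-TZVP//B3LYP-D3(BJ)/def2-SVP gives a barrier, counted from the separated molecules, that is 5.6 kcal/mol higher, in electronic energy in the gas phase.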